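At the reactant end of the path stands one molecule, `COCCC=O`, written with its atom labels as `O=C[CH2:4][CH2:1][O:7][CH3:3]`. A methoxy group is joined through O7 to the methylene carbon C1. C1 is bonded to C4, and C4 carries H4 and the aldehyde group. The methyl carbon C3 carries H3. The products are three: `[CH2:3]=[O:7]`, `[CH2:1]=[CH:4]C=O` and `[H][H]`. Reading one side against the other gives the list of changes. C4-H4 breaks, C3-H3 breaks and O7-C1 breaks, while H3-H4 forms as the bond of the hydrogen molecule. C1-C4 rises to a double bond in the unsaturated aldehyde, and C3-O7 rises to a double bond in the small carbonyl fragment. The reacting atoms H3, C3, O7, C1, C4 and H4 close a ring of six atoms at the transition state.

The drawn structures leave several things open. Where do the atoms stand, and what is the energy, at the two ends of the stretch in which the bonds change? Where in that stretch does the transition state lie? Do the two bonds from carbon to hydrogen change in any order? How high is the barrier?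

Two conventions are needed for what comes next. Throughout, energies are given in electronic energy at B3LYP-D3(BJ)/def2-SVP in the gas phase, unless something else is named, and a barrier is counted from the minimum at the reactant end of the path. For the measure of bonding, the bond orders are of Wiberg's kind, in the IAO basis.

The place to look near the start of the stretch is the gap between the two hydrogen atoms, set beside the three bonds that are to be given up. The calculation gives that at 3% of the stretch of the path in which the bonds change the electronic energy at B3LYP-D3(BJ)/def2-SVP in the gas phase is 27.7 kcal/mol above the minimum at the reactant end of the path, with H3-H4 at 1.57 Å (bond order 0.02), C4-H4 at 1.11 Å (0.87), O7-C1 at 1.68 Å (0.87), C3-H3 at 1.10 Å (0.93).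

The next matter is the location of the saddle point, and here the calculation gives that the transition state lies at 57% of the stretch of the path in which the bonds change. As to its character, judged by how far the bond changes have come, the transition state is late.

The sequence of events can be addressed only as far as the calculation settles it. For the overall form, along the path the bonds change in one stage. For the two hydrogen-bearing carbons, along the path C4-H4 and C3-H3 change together. On the remaining pairs of bonds no statement is made.

The height of the climb is then the remaining question of energy. The calculation gives a 71.2 kcal/mol barrier in electronic energy above the minimum at the reactant end of the path at B3LYP-D3(BJ)/def2-SVP in the gas phase. On the same geometries, the second method gives a 78.5 kcal/mol barrier in electronic energy above the minimum at the reactant end of the path at ωB97M-V/def2-TZVP//B3LYP-D3(BJ)/def2-SVP in the gas phase.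

Last comes the product end of the stretch. What there is to look at is the hydrogen molecule and the distances that separate it and the two carbonyl fragments from one another: at 100% of the stretch of the path in which the bonds change the electronic energy at B3LYP-D3(BJ)/def2-SVP in the gas phase is 56.1 kcal/mol above the minimum at the reactant end of the path, with H3-H4 at 0.77 Å (bond order 0.92), C4-H4 at 2.03 Å (0.04), O7-C1 at 2.26 Å (0.07), C3-H3 at 2.17 Å (0.03).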